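`CC(C)(C)[C:7](=[CH2:2])[N-:1][N+:3]#[C:9]C`

Start with the groups: a tert-butyl group sits on C7, a methyl group sits on C9, and C2 is a methylene end with two hydrogens: `CC(C)(C)[C:7](=[CH2:2])[N-:1][N+:3]#[C:9]C>>CC(C)(C)[C:7]1=[N:1][N:3]=[C:9](C)[CH2:2]1`. The step drawn here, read from left to right, is a 1,5-electrocyclisation of an N-vinyl nitrile imine.

What is the reactant, atom by atom? Read it from the methylene end. C2 is joined by a double bond to C7. C7 carries the tert-butyl group and a single bond to N1. N1 bears the formal negative charge and is singly bonded to N3. N3 bears the formal positive charge and is joined by a triple bond to C9, and C9 ends the chain with its methyl group. The five atoms C2, C7, N1, N3 and C9 make up an open chain, and the two formal charges cancel. Neither nitrogen carries a group outside that chain.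

Which atoms have to meet? You look at the two ends of the chain, C2 and C9, which share no bond in the reactant. C9-C2 is the one bond that forms in this step. And what happens to the bonds along the chain? C7-C2 drops to a single bond. N1-C7 rises to a double bond. C9-N3 drops from a triple to a double bond.

What do you have in the product? A neutral five-membered ring, closed by the new bond. C2 is now a ring methylene flanked by C7 and C9, and both nitrogens are free of formal charge.

Geometries from B3LYP-D3(BJ)/def2-SVP; on them electronic energies in the gas phase, barriers from the reactant at its lowest located minimum. Between B3LYP-D3(BJ)/def2-SVP and ωB97M-V/def2-TZVP this step's barrier moves by -3.3 kcal/mol: from 17.9 kcal/mol to 14.6 kcal/mol. Eight of ten of the 100 steps of its class computed alike show a move between -4.6 kcal/mol and -2.9 kcal/mol, with a median of -3.4 kcal/mol: this step lies inside that span. Add the class's median to a barrier at B3LYP-D3(BJ)/def2-SVP: in eight of ten or more of these steps the sum lay within 1.2 kcal/mol of the barrier at ωB97M-V/def2-TZVP; on a next step of the class allow for as much. This step's own sum, 14.5 kcal/mol, misses its barrier at ωB97M-V/def2-TZVP by 0.1 kcal/mol: within the allowance; taken as it is, the barrier at B3LYP-D3(BJ)/def2-SVP misses that at ωB97M-V/def2-TZVP by 3.3 kcal/mol; this step is one of the 100 steps counted.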